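`C=[C:1](C)[C:8](N)(C(=O)O)[C-:9]=[NH2+:3]`

Three atoms carry the whole event: at the saddle point the reacting atoms C1, C8 and C9 form a ring of three, with N3 attached to C9 from outside that ring. The step is written `C=[C:1](C)[C:8](N)(C(=O)O)[C-:9]=[NH2+:3]>>C=[C:1](C)/[C:9]([NH2:3])=[C:8](\N)C(=O)O`. In the reactant `C=[C:1](C)[C:8](N)([C-:9]=[NH2+:3])C(=O)O`, C8 is a quaternary carbon bearing an amino group, a carboxylic acid group, the isopropenyl carbon C1 and the formally anionic carbon C9, which in turn is doubly bonded to the formally cationic nitrogen N3. In the product `C=[C:1](C)/[C:9]([NH2:3])=[C:8](\N)C(=O)O`, the isopropenyl group is attached to C9, and both formal charges are gone. Reading one drawing against the other, C9-C1 forms and C8-C1 breaks, so the isopropenyl group migrates between neighbouring carbons. C9-N3 drops to a single bond, leaving N3 as a neutral amino nitrogen. C8-C9 rises to a double bond, which in the product carries an amino group at each end.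

What the drawings leave open is the energetic side. How high is the saddle point above the reactant minimum? How much does that height move when the level of theory is changed while the structures are kept? What is the energy change between the two ends of the path, and how does it respond to the same change of level?

A convention is needed before any energy appears: the level is B3LYP-D3(BJ)/def2-SVP in the gas phase and the energies are given in electronic energy, unless something else is named; a barrier is counted from the minimum at the reactant end of the path. All stationary points, the saddle point and the minima on both sides, were optimised at that level, and the other levels enter as single points on those structures.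

For the migration itself, on the geometries optimised at B3LYP-D3(BJ)/def2-SVP, the saddle point's and those of the minima on both sides, the barrier in electronic energy above the minimum at the reactant end of the path in the gas phase comes to 26.0 kcal/mol at B3LYP-D3(BJ)/def2-SVP, 25.4 kcal/mol at B3LYP/def2-SVP, 28.4 kcal/mol at M06-2X/def2-TZVP and 30.7 kcal/mol at ωB97M-V/def2-TZVP. The B3LYP pair comes up for comparison at once, and there at B3LYP-D3(BJ)/def2-SVP, in electronic energy, the D3(BJ) dispersion term moves the barrier, counted from the minimum at the reactant end of the path, by 0.6 kcal/mol, which counts as about the same. Turning to the next level by name, set against B3LYP-D3(BJ)/def2-SVP, M06-2X/def2-TZVP//B3LYP-D3(BJ)/def2-SVP raises the barrier, counted from the minimum at the reactant end of the path, by 2.4 kcal/mol, both in electronic energy in the gas phase. For the remaining level, set against B3LYP-D3(BJ)/def2-SVP, ωB97M-V/def2-TZVP//B3LYP-D3(BJ)/def2-SVP raises the barrier, counted from the minimum at the reactant end of the path, by 4.6 kcal/mol, both in electronic energy in the gas phase.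

The second question concerns the two minima. The level of the geometries yields a reaction energy of -46.7 kcal/mol in electronic energy between the minima at the two ends of the path at B3LYP-D3(BJ)/def2-SVP in the gas phase. Leaving out the dispersion term gives a reaction energy of -48.1 kcal/mol in electronic energy between the minima at the two ends of the path at B3LYP/def2-SVP//B3LYP-D3(BJ)/def2-SVP in the gas phase. The third level in the series returns a reaction energy of -43.0 kcal/mol in electronic energy between the minima at the two ends of the path at M06-2X/def2-TZVP//B3LYP-D3(BJ)/def2-SVP in the gas phase. The series closes with a reaction energy of -40.3 kcal/mol in electronic energy between the minima at the two ends of the path at ωB97M-V/def2-TZVP//B3LYP-D3(BJ)/def2-SVP in the gas phase.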